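`COC(=O)[C@]1(OC(C)=O)C[C@@H:7]2[N:5]=[N:2][C@@:9]1(C)[N:4]=[N:3]2`

C9 carries a methyl group and is bonded to a ring carbon that holds a methyl ester group and an acetoxy group. C7 carries one hydrogen and is bonded to a methylene carbon, and that methylene is bonded in turn to the carbon with the ester and the acetoxy group. The step as drawn: `COC(=O)[C@]1(OC(C)=O)C[C@@H:7]2[N:5]=[N:2][C@@:9]1(C)[N:4]=[N:3]2>>COC(=O)[C@]1(OC(C)=O)C[CH:7]=[N:5][N:2]=[C:9]1C.[N:3]#[N:4]`.

The reactant is one molecule with three links running between C7 and C9. One link is N5 and N2, double-bonded to each other, with N2 on C9 and N5 on C7. Another is N3 and N4, also double-bonded to each other, with N4 on C9 and N3 on C7. The third is the two carbons already named, the methylene and its neighbour with the ester.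

The N3 and N4 link is what leaves: C9-N4 breaks, N3-C7 breaks, and N3 and N4 go off as dinitrogen, a molecule of two nitrogens joined by a triple bond. C9-N2 rises to a double bond and C7-N5 rises to a double bond, while N5-N2 drops to a single bond. The organic product is a single ring of six atoms, four carbons and two nitrogens.

The numbers of 49 reactions of our own computing, each, as drawn, a retro-Diels-Alder loss of dinitrogen from the bridged adduct of an azine and an alkene or allene, stand together on a card (a summary in numbers, counted over reactions of one class) of this reaction's class; these reactions all start from the adduct of 3-methyl-1,2,4,5-tetrazine, pyridazine or a 1,2,4-triazine, and a monosubstituted alkene, an (E)-1,2-disubstituted alkene, a 1,1-disubstituted or trisubstituted alkene, or a cyclopropene; in all they have 14 to 17 non-hydrogen atoms. All energies here are electronic, at ωB97M-V/def2-TZVP//B3LYP-D3(BJ)/def2-SVP in the gas phase, and a barrier is measured from the minimum at the reactant end of the path. 11.2 kcal/mol is the card's median barrier, and 9.3 kcal/mol to 12.3 kcal/mol holds eight of ten of its barriers. Tried on its own members, each left out in turn, the median of the others misses the calculated barrier by 1.3 kcal/mol on the mean; 88% of these estimates lie within two kcal/mol. For this reaction the estimate, the median of the other members, is 10.9 kcal/mol. Computed, this reaction's barrier comes to 11.3 kcal/mol. This barrier lies inside the span in which eight of ten of the card's barriers lie. The estimate is 0.4 kcal/mol too low; this miss is smaller than the card's mean error, 1.3 kcal/mol. The card tells the two breaking bonds by their length: in each of its reactions the shorter one and the longer one; at the saddle point, eight of ten of the card's reactions show the shorter breaking bond (N3-C7 here) at 1.77 Å to 1.82 Å; estimate 1.80 Å, calculation 1.79 Å; eight of ten of the card's reactions show the longer breaking bond (C9-N4 here) at 1.81 Å to 1.86 Å; estimate 1.83 Å, calculation 1.83 Å.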